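Notes to self: one nitrone, two terminal alkynes, one group varied. The nitrone `[CH2:7]=[N+:3]([O-:6])c1ccccc1` has a phenyl on N3, a bare methylene end at C7 and the formally negative O6 on the same nitrogen. The reaction as drawn for the first member is `c1ccc([N+:3](=[CH2:7])[O-:6])cc1.COCC[C:2]#[CH:1]>>COCC[C:2]1=[CH:1][CH2:7][N:3](c2ccccc2)[O:6]1`. C7-C1 forms and O6-C2 forms, so a five-membered ring closes. C7-N3 drops to a single bond, and C1-C2 is drawn triple in the alkyne and double in the ring.

C1 is the terminal carbon and bears only hydrogen in both alkynes. The chain hangs on C2, an atom that gains a bond. Both chains start with a methylene on C2, and the varied group sits on that methylene, one atom removed from C2. In the methoxymethyl member, `[CH:1]#[C:2]CCOC`, the ether oxygen lies two saturated carbons from C2. In the methoxycarbonyloxy member, `[CH:1]#[C:2]COC(=O)OC`, a carbonate oxygen lies one saturated carbon from C2.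

The forecaster reasoned that the barrier would depend on how low the alkyne's empty orbital lay. It reasoned that the nearby carbonate oxygen would pull electron density from the triple bond. The forecaster reasoned that the ether oxygen would have only a weakened pull at its distance. The forecaster expected the methoxycarbonyloxy member to have the lower barrier, and it expected the saturated carbon in between to keep the gap small.

Unless something else is named, barriers are counted from the separated molecules and given in electronic energy, in the gas phase, at ωB97M-V/def2-TZVP//B3LYP-D3(BJ)/def2-SVP. The blind forecast that the methoxycarbonyloxy member would have the lower barrier holds: the barrier in electronic energy above the separated molecules at ωB97M-V/def2-TZVP//B3LYP-D3(BJ)/def2-SVP in the gas phase for the methoxymethyl member, 10.5 kcal/mol, is higher than that for the methoxycarbonyloxy member, 6.4 kcal/mol. On the size of the gap, the blind forecast of 1.2 kcal/mol for the gap by which the methoxycarbonyloxy member would lie below the other, both barriers taken in electronic energy above the separated molecules at ωB97M-V/def2-TZVP//B3LYP-D3(BJ)/def2-SVP in the gas phase, came out 2.9 kcal/mol too small. Going from the ether chain to the carbonate chain, the barrier in electronic energy above the separated molecules at ωB97M-V/def2-TZVP//B3LYP-D3(BJ)/def2-SVP in the gas phase of the methoxycarbonyloxy member lies 4.1 kcal/mol below that of the methoxymethyl member.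

Now the two transition states. Bond orders are Wiberg bond orders in the IAO basis and charges are IAO charges, at B3LYP-D3(BJ)/def2-SVP. The transition state is early in both members. The varied group sits near C2. The next bond to ask about is O6-C2, then C7-C1. For these two bonds and the atoms at the nitrone carbon end, the two members are about the same in the share of its change in bond order that C7-C1 has made, the share of its change in bond order that O6-C2 has made, the charge on C7 and the charge on C1, all at the transition state.

That leaves O6 and C2, the two atoms of the new O6-C2 bond. At the oxygen, the charge on O6 at the transition state of the methoxymethyl member, -0.48 e, is more negative than that at the transition state of the methoxycarbonyloxy member, -0.44 e. At the alkyne carbon, the charge on C2 at the transition state of the methoxycarbonyloxy member, 0.00 e, is more negative than that at the transition state of the methoxymethyl member, 0.03 e.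

The step ends at the five-membered rings `COCCC1=CCN(c2ccccc2)O1` and `COC(=O)OCC1=CCN(c2ccccc2)O1`, and the reaction energy in electronic energy between the separate, relaxed molecules of the two sides at ωB97M-V/def2-TZVP//B3LYP-D3(BJ)/def2-SVP in the gas phase for the methoxycarbonyloxy member, -58.3 kcal/mol, is lower than that for the methoxymethyl member, -53.6 kcal/mol. Last comes the second pair of barriers, where the barrier in electronic energy above the separated molecules at B3LYP-D3(BJ)/def2-SVP in the gas phase for the methoxycarbonyloxy member, 1.0 kcal/mol, is lower than that for the methoxymethyl member, 4.9 kcal/mol.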